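Start with the drawing of the methoxy member: `COc1ccc([S@@:6](=[O:1])[C@@H:5](C)[CH3:4])cc1>>COc1ccc([S:6][OH:1])cc1.C[CH:5]=[CH2:4]`. S6 carries three groups: O1, the isopropyl carbon C5 and an aryl ring. C5 bears two methyl groups, and one of them is C4, the carbon that holds H4. The ring has a methoxy group on the para carbon, opposite the ring carbon bonded to S6. The partner reaction is `COC(=O)c1ccc([S@@:6](=[O:1])[C@@H:5](C)[CH3:4])cc1>>COC(=O)c1ccc([S:6][OH:1])cc1.C[CH:5]=[CH2:4]`, with a methoxycarbonyl group on that same ring carbon. Nothing else differs between the two drawings.

The changed group therefore sits on no atom that gains or loses a bond, and next to none: the ring stands between it and S6. The reacting atoms are the same in both. H4-O1 forms, H4-C4 breaks and C5-S6 breaks, while C4-C5 rises to a double bond and S6-O1 drops to a single bond. One product is propene, `[CH2:4]=[CH:5]C`; the other keeps the ring, with S6 bonded to O1 and O1 bonded to the former H4.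

Open questions: what does swapping a group on that para carbon do to the barrier, and does anything change at the reacting atoms?

Conventions for these notes: energies are given in electronic energy at ωB97M-V/def2-TZVP//B3LYP-D3(BJ)/def2-SVP in the gas phase, unless something else is named, and a barrier is counted from the reactant at its lowest located minimum. The methoxy member has a 35.3 kcal/mol barrier in electronic energy above the reactant at its lowest located minimum at ωB97M-V/def2-TZVP//B3LYP-D3(BJ)/def2-SVP in the gas phase for the methoxy member. The methoxycarbonyl member has a 34.3 kcal/mol barrier in electronic energy above the reactant at its lowest located minimum at ωB97M-V/def2-TZVP//B3LYP-D3(BJ)/def2-SVP in the gas phase for the methoxycarbonyl member. Put side by side, the barrier in electronic energy above the reactant at its lowest located minimum at ωB97M-V/def2-TZVP//B3LYP-D3(BJ)/def2-SVP in the gas phase of the methoxycarbonyl member lies 1.1 kcal/mol below that of the methoxy member.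

Now the two transition states, and for them the charges are IAO charges and the bond orders are of Wiberg's kind, in the IAO basis, at B3LYP-D3(BJ)/def2-SVP. S6 is the reacting atom attached to the ring, and O1 sits on S6. What charges do S6 and O1 carry, what about C5, C4 and H4, and how far have the three forming and breaking bonds come? In the calculation, the two members are about the same in the mean share of their change in bond order that the three forming and breaking bonds have made, the charge on H4, the charge on C4, the charge on C5, the charge on S6, the charge on O1 and the synchronicity, all at the transition state.

Next, the hydrogen in transit. Which of its two bonds has come further in each member? Here H4-C4 and H4-O1 are about equally far along at the transition state of the methoxy member, and H4-C4 and H4-O1 are about equally far along at the transition state of the methoxycarbonyl member. And where does the saddle point stand along the path? For this pair, the transition state is central in both members.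

Then the end of the step. Propene is the same molecule in both reactions, and the other product carries the changed group. Comparing the two sides, the reaction energy in electronic energy between the separate, relaxed molecules of the two sides at ωB97M-V/def2-TZVP//B3LYP-D3(BJ)/def2-SVP in the gas phase for the methoxycarbonyl member, 19.2 kcal/mol, is lower than that for the methoxy member, 21.1 kcal/mol.

Back to the barrier to close: the barrier in electronic energy above the reactant at its lowest located minimum at B3LYP-D3(BJ)/def2-SVP in the gas phase for the methoxy member, 22.9 kcal/mol, is higher than that for the methoxycarbonyl member, 21.8 kcal/mol.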